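Look at the reactant with me, `FC(F)(F)[c:1]1cc[c:5]([O:11][CH2:8][CH:6]=[CH2:3])[cH:9][cH:10]1`. What sits on the reacting atoms? O11 is bonded to the ring carbon C5 and to the methylene carbon C8. C8 carries the vinyl unit C6 and C3, with C3 as the open methylene end. Next to C5 in the ring stands C9, which bears a hydrogen, then C10, and then C1, which carries the trifluoromethyl group. That group stands on the ring opposite to the oxygen.

Now read the product, `FC(F)(F)[C:1]1=[CH:10][C@H:9]([CH2:3][CH:6]=[CH2:8])[C:5](=[O:11])C=C1`. Which bonds must change? C9-C3 forms and O11-C8 breaks. C5-O11 rises to a double bond, and so does C8-C6, while C6-C3 drops to a single bond. C9 ends with four single bonds, and the allyl chain hangs from it by the carbon that used to be its free end. Count the reacting atoms round the saddle point, O11, C8, C6, C3, C9, C5: they form a ring of six atoms there, and the calculation finds it in a boat shape.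

What is open? How high is the barrier of this step, and how much does the number move when the level changes while the geometries stay as they were optimised? Before any energy you need the convention: the level is B3LYP-D3(BJ)/def2-SVP in the gas phase and the energies are given in electronic energy, unless something else is named; a barrier is counted from the reactant at its lowest located minimum.

Take the shifts first, one level after the other. For the first of the other two levels, set against B3LYP-D3(BJ)/def2-SVP, M06-2X/def2-TZVP//B3LYP-D3(BJ)/def2-SVP raises the barrier, counted from the reactant at its lowest located minimum, by 8.4 kcal/mol, both in electronic energy in the gas phase. For the second, set against B3LYP-D3(BJ)/def2-SVP, PBE0-D3(BJ)/def2-TZVP//B3LYP-D3(BJ)/def2-SVP raises the barrier, counted from the reactant at its lowest located minimum, by 2.0 kcal/mol, both in electronic energy in the gas phase.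

And the barriers themselves, in the same order of levels? The calculation gives them side by side: the barrier in electronic energy above the reactant at its lowest located minimum in the gas phase, always with the saddle point and the minima on both sides as optimised at B3LYP-D3(BJ)/def2-SVP, comes to 38.4 kcal/mol at B3LYP-D3(BJ)/def2-SVP, 46.9 kcal/mol at M06-2X/def2-TZVP and 40.4 kcal/mol at PBE0-D3(BJ)/def2-TZVP.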